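How high is the barrier when this aldehyde closes a ring on its own ethyl end, and what margin do I keep on a further step of that kind?

Start with the groups at the two ends of the chain, an aldehyde at one and a methyl group at the other, as drawn in `C(OC[CH3:5])[CH:7]=[O:6]>>C1OC[CH2:5][C@H:7]1[OH:6]`. A carbon-carbon bond forms, a hydrogen-oxygen bond forms, a carbon-hydrogen bond breaks and a carbon-oxygen double bond becomes a single bond: this pattern the step shares with the other members of its class, steps that start from one molecule, all from two public data sets, all recomputed at one level. For the class it counts which bonds change and which of them share an atom, nothing else in the molecule; no member has more than 10 non-hydrogen atoms.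

The reactant is ethoxyacetaldehyde, an open chain with an ether oxygen in its middle. On one side of that oxygen a methylene carbon carries the aldehyde group, whose carbon C7 bears one hydrogen and a double bond to O6. On the other side stands the ethyl group, and its methyl carbon C5 bears three hydrogens, H5 among them. Read along the chain, C5 and C7 are the ends of a run of five atoms: C5, a methylene carbon, the ether oxygen, a second methylene carbon and C7. In this step C5-C7 forms, C5-H5 breaks, O6-H5 forms and C7-O6 drops to a single bond. At the saddle point C5, H5, O6 and C7 make up a ring of four atoms. What is new in the product is a five-membered ring with the ether oxygen in it, where C7 now bears a hydroxyl group and C5 is a ring methylene.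

The two barriers told here count from the minimum at the reactant end of the path; in this class one molecule passes through the saddle point; all at B3LYP-D3(BJ)/def2-SVP, geometries and harmonic frequencies too, as an ideal gas at 298.15 K and 1 atm. The Gibbs free energy of activation is the electronic barrier plus the changes in zero-point energy and thermal enthalpy, plus the entropy term, which is minus the temperature times the change in entropy. For this step the calculation gives 81.3 kcal/mol in electronic energy and 80.2 kcal/mol in free energy: its correction is -1.1 kcal/mol. Four in five of 96 counted steps of the class show a correction from -3.3 kcal/mol to -1.1 kcal/mol, median -2.3 kcal/mol; this step's correction lies at the upper end of that range. An estimate for a further step of the class: its electronic barrier with 2.3 kcal/mol taken off, give or take 1.2 kcal/mol; at least four counted steps in five bear that out. Here: 81.3 kcal/mol less 2.3 kcal/mol leaves 79.0 kcal/mol, against 80.2 kcal/mol computed: 1.2 kcal/mol apart, inside the margin.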